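`COC(=O)C[C:4]1=[CH:9][CH2:6][C:2]1=O`

The bonds to watch are C2-C6, C2-C4, C9-C6 and C4-C9, and you can read all four off the step as drawn: `COC(=O)C[C:4]1=[CH:9][CH2:6][C:2]1=O>>COC(=O)C[C:4]([CH:9]=[CH2:6])=[C:2]=O`. The step drawn here, read from left to right, is an electrocyclic ring opening of a cyclobutenone to a vinylketene.

What do you have on the left? A four-membered carbon ring that carries a ketone and one ring double bond. Walk round it with the labels. C2 is the carbonyl carbon, bonded to its oxygen, to C4 and to C6. C4 is joined by the ring double bond to C9, and it bears the side chain, a methylene group that leads on to a methyl ester. C9 carries one hydrogen and is bonded on to C6. C6 is the ring methylene, with two hydrogens, and it is bonded back to C2.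

What has to break? C2-C6 breaks, and that opens the ring. What has to be made? No two atoms that stood apart in the ring become bonded, so the new bonding lies in the order of bonds that already exist. C2-C4 rises to a double bond. C9-C6 rises to a double bond. C4-C9 drops to a single bond.

Where does the substituent stand in all this? The side chain sits on C4, one bond from C2, and on neither end of C2-C6. Does any atom come or go? No: left and right are isomers, and no hydrogen changes its carbon, with one on C9 and two on C6 on both sides.

And what is new on the right? The molecule is now an open chain: C4 bears a vinyl group, with C6 as its methylene end, and C2 is the ketene carbon, doubly bonded to both C4 and its oxygen.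

In this class one molecule passes through the saddle point; level, geometries and harmonic frequencies: B3LYP-D3(BJ)/def2-SVP; an ideal gas, 298.15 K, 1 atm; barriers count from the reactant at its lowest located minimum. From electronic to Gibbs free energy a barrier adds three changes: zero-point energy, thermal enthalpy, and entropy times minus the temperature. This reaction's barrier: 27.8 kcal/mol in electronic energy, 26.1 kcal/mol in free energy; the correction is -1.7 kcal/mol. The entropy term alone comes to -0.2 kcal/mol: a single molecule keeps its translation and nearly all its rotation on the way to the saddle point. 606 reactions of the class are counted: their median correction is -1.8 kcal/mol, and four of five run from -2.4 kcal/mol to -1.3 kcal/mol; here it lies inside that range. A margin of 0.6 kcal/mol around the electronic barrier less 1.8 kcal/mol took in at least four in five of these reactions: keep it for a further reaction. Here: 26.0 kcal/mol with the median correction, 26.1 kcal/mol by the calculation: 0.1 kcal/mol apart, inside the margin.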